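Let us start with what stands on the board. The reactant `O=[C:3]1[CH:4]=[CH:8][NH:9]1` is a ring of four atoms as drawn: the carbonyl carbon C3, the two alkene carbons C4 and C8, and the nitrogen N9, which carries a hydrogen. C3 bears the exocyclic oxygen and is bonded to both N9 and C4. C8 sits between C4 and N9. There are no other substituents, only hydrogens on C4, C8 and N9.

Now the product, `[H]/[N:9]=[CH:8]\[CH:4]=[C:3]=O`. It is an open chain. Reading the two drawings side by side, N9-C3 breaks. The bond C3-C4 rises to a double bond, so C3 ends up doubly bonded on both sides, to oxygen and to C4. The bond C8-C4 drops to a single bond. The bond N9-C8 rises to a double bond, which leaves an imine end that still holds its hydrogen. One bond breaks and none forms; the other three only change their order. At the saddle point the reacting atoms form a ring of four atoms, the same C3, C4, C8 and N9.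

What we want to know today is a matter of bookkeeping. The saddle point and the minima on both sides of it were optimised at B3LYP-D3(BJ)/def2-SVP, and each other level is a single point on those structures. How high is the barrier for opening the ring, and by how much does the number differ when we name another level? Does the direction of the shift depend on which level we go to? We leave these open and take the convention before any energy: barriers are counted from the minimum at the reactant end of the path; unless something else is named they are given in electronic energy, in the gas phase, at B3LYP-D3(BJ)/def2-SVP.

We take the shifts one level after another, beginning with the level that keeps the basis set of the geometry. For the ring opening, in electronic energy in the gas phase, the change from B3LYP-D3(BJ)/def2-SVP to B3LYP/def2-SVP//B3LYP-D3(BJ)/def2-SVP moves the barrier, counted from the minimum at the reactant end of the path, by 0.5 kcal/mol, which counts as about the same. Next we go to the second level on our board, and in electronic energy in the gas phase, the change from B3LYP-D3(BJ)/def2-SVP to M06-2X/def2-TZVP//B3LYP-D3(BJ)/def2-SVP raises the barrier, counted from the minimum at the reactant end of the path, by 3.6 kcal/mol. For the third, in electronic energy in the gas phase, the change from B3LYP-D3(BJ)/def2-SVP to ωB97M-V/def2-TZVP//B3LYP-D3(BJ)/def2-SVP raises the barrier, counted from the minimum at the reactant end of the path, by 2.8 kcal/mol.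

With the shifts on the board we can write the barriers themselves beside them, in the same order of levels: keeping the structures of the saddle point and of the minima on both sides as B3LYP-D3(BJ)/def2-SVP gave them, the barrier in electronic energy above the minimum at the reactant end of the path in the gas phase is 24.4 kcal/mol at B3LYP-D3(BJ)/def2-SVP, 24.9 kcal/mol at B3LYP/def2-SVP, 28.1 kcal/mol at M06-2X/def2-TZVP and 27.2 kcal/mol at ωB97M-V/def2-TZVP.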